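Let us begin with what sits on the board, `CC(C)[C@@:10](C)([CH3:1])[S@@:3](C)=[O:6]`. C10 carries the sulfur S3, two methyl groups and an isopropyl group, and S3 carries the oxygen O6 and a methyl group of its own. One of the methyl groups on C10 is C1, and H1 is one of its hydrogens. We can label the same molecule a second way, `C[CH:9](C)[C:10](C)(C)[S@@:3](C)=[O:6]`, and now the isopropyl carbon is C9 and its single hydrogen is H9.

That gives us a fork, with two neighbours of C10 that hold a hydrogen within reach of the same oxygen. The methyl hydrogen path is drawn as `CC(C)[C@@:10](C)([CH3:1])[S@@:3](C)=[O:6]>>CC(C)[C:10](C)=[CH2:1].C[S:3][OH:6]`. Here H1-O6 forms, H1-C1 breaks, C10-S3 breaks, S3-O6 drops to a single bond and C1-C10 rises to a double bond. The methine hydrogen path is drawn as `C[CH:9](C)[C:10](C)(C)[S@@:3](C)=[O:6]>>C[C:9](C)=[C:10](C)C.C[S:3][OH:6]`. There H9-O6 forms, H9-C9 breaks, C10-S3 breaks, S3-O6 drops to a single bond and C9-C10 rises to a double bond. Both paths give `CSO`. What differs is the carbon that gives up the hydrogen, and with it the alkene. In `[CH2:1]=[C:10](C)C(C)C` we see a methylene end at C1 and the isopropyl group still on C10, whereas in `C[C:9](C)=[C:10](C)C` C9 and C10 each carry two methyl groups.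

Now we bring in a blind forecast made from these structures alone. The forecaster reasoned that the carbon-hydrogen bond at C9 would be the weaker one and that the alkene from C9 would be the more stable one. Some of this should show up in the barrier of that path. Against this, the forecaster argued that the cyclic arrangement would force the methyl groups on C9 to eclipse the methyl groups on C10 and the sulfinyl group, though it was mistaken about the sulfinyl group, which lines up with H9 instead. At C1 the eclipsing should involve hydrogens in place of methyl groups. The forecaster judged that this eclipsing would outweigh the product stabilisation. The forecaster expected that the methyl hydrogen path would have the lower barrier, and it guessed a figure for the gap between the two.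

Before we read any energy, we fix one convention: unless something else is named, an energy here is an electronic energy at ωB97M-V/def2-TZVP on geometries from B3LYP-D3(BJ)/def2-SVP in the gas phase, and a barrier is counted from the reactant at its lowest located minimum. On the order of the two paths, the blind forecast that the methyl hydrogen path would have the lower barrier holds: the barrier in electronic energy above the reactant at its lowest located minimum at ωB97M-V/def2-TZVP//B3LYP-D3(BJ)/def2-SVP in the gas phase on the methine hydrogen path, 35.8 kcal/mol, is higher than that on the methyl hydrogen path, 33.5 kcal/mol. The blind forecast of 1.5 kcal/mol for the gap by which the methyl hydrogen path would lie below the other, both barriers taken in electronic energy above the reactant at its lowest located minimum at ωB97M-V/def2-TZVP//B3LYP-D3(BJ)/def2-SVP in the gas phase, came out 0.8 kcal/mol too small, which counts as a hit.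

Now we walk each path to its saddle point, and here we need one more convention: the bond orders are of Wiberg's kind, in the IAO basis, at B3LYP-D3(BJ)/def2-SVP. We take the methyl hydrogen path first. The optimised structure has lengths of 1.31 Å for H1-O6 and 1.31 Å for H1-C1 and 2.53 Å for C10-S3 at the transition state of the methyl hydrogen path. H1-O6 stands at 46% of its change in bond order, and H1-C1 stands at 48% of its change in bond order. At the transition state of the methyl hydrogen path, H1-C1 and H1-O6 are about equally far along.

We turn to the methine hydrogen path, where H9 passes between C9 and O6. Its optimised structure has lengths of 1.32 Å for H9-O6 and 1.29 Å for H9-C9 and 2.52 Å for C10-S3 at the transition state of the methine hydrogen path. H9-O6 stands at 44% of its change in bond order, and H9-C9 stands at 46% of its change in bond order. At the transition state of the methine hydrogen path, H9-C9 and H9-O6 are about equally far along.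

With both structures on the board, we set the two paths side by side. The barrier in electronic energy above the reactant at its lowest located minimum at ωB97M-V/def2-TZVP//B3LYP-D3(BJ)/def2-SVP in the gas phase of the methyl hydrogen path lies 2.3 kcal/mol below that of the methine hydrogen path. The methyl hydrogen path is favoured over the methine hydrogen path, of the paths computed.

Where do the two saddle points stand along their paths? The transition state is central in both paths. And what of the bond to sulfur? The two paths are about the same in the C10-S3 distance and the share of its change in bond order that C10-S3 has made, all at the transition state. We look at the product side next: the reaction energy in electronic energy between the separate, relaxed molecules of the two sides at ωB97M-V/def2-TZVP//B3LYP-D3(BJ)/def2-SVP in the gas phase on the methine hydrogen path, 16.8 kcal/mol, and that on the methyl hydrogen path, 17.4 kcal/mol, are about the same. A second pair of barriers belongs on the board: the barrier in electronic energy above the reactant at its lowest located minimum at B3LYP-D3(BJ)/def2-SVP in the gas phase on the methyl hydrogen path, 20.7 kcal/mol, is lower than that on the methine hydrogen path, 22.7 kcal/mol.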